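`C[C@:8](N)([CH:4]=O)[CH2:9][CH:7]=O`

C4-C7, C8-C4, C9-C7 and C8-C9 are the four bonds at stake in `C[C@:8](N)([CH:4]=O)[CH2:9][CH:7]=O>>C[C:8](N)=[CH2:9].O=[CH:7][CH:4]=O`. A carbon-carbon bond forms, two carbon-carbon bonds break and a carbon-carbon single bond becomes a double bond: this step and the other members of its class, steps that start from one molecule, taken from two public data sets and computed anew, share this pattern of bonds. For the class it counts which bonds change and which of them share an atom, nothing else in the molecule; no member has more than 10 non-hydrogen atoms.

Now the drawing, for later me. The reactant `C[C@:8](N)([CH:4]=O)[CH2:9][CH:7]=O` is one open-chain molecule: a four-carbon chain running C4, C8, C9, C7, with an aldehyde group at each end. C8 is the stereocentre, and it carries a methyl group and an amino group besides C4 and C9. C9 is a methylene carbon sitting between C8 and C7. C4 and C7, the two aldehyde carbons, each bear one hydrogen and a doubly bonded oxygen.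

Watch the chain ends: C4 and C7 are the atoms that join, so C4-C7 forms. C8-C4 breaks and C9-C7 breaks, which cuts the chain into two pieces. C8-C9 rises to a double bond. At the saddle point, C4, C7, C8 and C9 form a ring of four atoms.

The products are two molecules. In `[CH2:9]=[C:8](C)N` the new feature is the C8-C9 double bond: C8 now bears the methyl group, the amino group and C9, and C9 is a terminal methylene carbon. `O=[CH:7][CH:4]=O` is a two-carbon dialdehyde, its two aldehyde carbons joined by the new C4-C7 bond.

In this class one molecule passes through the saddle point; level, geometries and harmonic frequencies: B3LYP-D3(BJ)/def2-SVP, gas phase; both barriers count from the minimum at the reactant end of the path. At absolute zero the vibrations still hold energy, the zero-point energy; its change up to the saddle point corrects the electronic barrier. For this step the calculation gives 52.0 kcal/mol in electronic energy and 50.2 kcal/mol with zero-point energy: its correction is -1.8 kcal/mol. 406 of this class's steps give a median correction of -2.8 kcal/mol; their middle four fifths span -3.8 kcal/mol to -2.0 kcal/mol; the step told here lies over that range. With 2.8 kcal/mol taken off, the electronic barrier met the barrier with zero-point energy within 1.0 kcal/mol in at least four of five counted steps; the same serves for a further step of the class. Applied here the rule yields 49.2 kcal/mol, the calculation 50.2 kcal/mol; that leaves 1.0 kcal/mol, which is inside the margin; the margin is the greater distance from the median to an end of the range, so a step past the end nearer the median may still fall inside it.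

How often such an estimate holds was counted on some computed cases of the class; for further cases it may hold less often.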